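Student: When `CC(C)[C:4]#[N+:1][O-:5]` meets `[CH2:2]=[C:3](C)OC`, what happens to the bonds on the way to the ring, and how high is the climb?

Start with the bonds that have to be made. C4-C3 forms, and O5-C2 forms. No bond of the drawn structures is broken outright. Two others change their order in the drawing. C4-N1 is drawn triple in the reactant and drops to a double bond. C3-C2 is drawn double in the reactant and drops to a single bond. For N1-O5 the drawing is single on both sides, and I leave it there.

With labels the whole change is `CC(C)[C:4]#[N+:1][O-:5].CO[C:3](C)=[CH2:2]>>CO[C@@:3]1(C)[C:4](C(C)C)=[N:1][O:5][CH2:2]1`. Read the atoms off it. C4 carries the isopropyl group and is joined to N1, which bears the positive formal charge. O5 bears the negative one. In the other molecule C3 carries the methoxy group and a methyl group, and C2 is the methylene end. C4 joins C3 and O5 joins C2, so a ring closes. The product `CO[C@:3]1(C)[CH2:2][O:5][N:1]=[C:4]1C(C)C` holds a ring of five members, with the methoxy group and the methyl group both on C3, next to C4.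

That leaves these questions. Where on the path does the transition state lie? How long are the two new bonds on the way up, and how long near the end? How high is the barrier?

Two conventions come in here. For the energies, energies are given in electronic energy at B3LYP-D3(BJ)/def2-SVP in the gas phase, unless something else is named, and a barrier is counted from the complex of the two partners. For the bonds, by bond order is meant the Wiberg bond order in the IAO basis.

Now walk along the path from the reactant end. On the climb, look at the two gaps that have to close, the one between C4 and C3 and the one between O5 and C2. In the calculation, 26% into the stretch of the path in which the bonds change, the electronic energy at B3LYP-D3(BJ)/def2-SVP in the gas phase stands at 21.4 kcal/mol above the complex of the two partners; C4-C3 is 2.27 Å long (bond order 0.21), O5-C2 is 2.34 Å long (0.18).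

Where is the top? According to the computed path, the transition state lies at 37% of the stretch of the path in which the bonds change. Also, judged by how far the bond changes have come, the transition state is early. Does the path pause anywhere between the two ends? Here the path has a single stage.

When is each new bond midway through its change? For the carbon-carbon bond, C4-C3 reaches half of its change at 47% of the stretch of the path in which the bonds change. For the carbon-oxygen bond, O5-C2 reaches half of its change at 53% of that stretch.

Next go to the product end and look at the same two distances again, now inside the closing ring. There, 97% into the stretch of the path in which the bonds change, the electronic energy at B3LYP-D3(BJ)/def2-SVP in the gas phase stands at 17.0 kcal/mol below the complex of the two partners; C4-C3 is 1.60 Å long (bond order 0.91), O5-C2 is 1.63 Å long (0.86).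

Your last question was the height of the climb. The path's own level gives a barrier in electronic energy above the complex of the two partners at B3LYP-D3(BJ)/def2-SVP in the gas phase that comes to 22.8 kcal/mol. On the same geometries, the second level yields a barrier in electronic energy above the complex of the two partners at ωB97M-V/def2-TZVP//B3LYP-D3(BJ)/def2-SVP in the gas phase that comes to 25.8 kcal/mol.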